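What is the barrier of this silyl step in two kinds of calculation, and what do I allow for on a next step of the same class?

Good question, and the groups around the reacting atoms in the drawing are the place to begin: `C[SiH:1](C)[CH2:5]/[CH:2]=[CH:9]/c1cccnc1>>C[SiH:1](C)[C@H:9](c1cccnc1)[CH:2]=[CH2:5]`. As drawn, from left to right, this step is a 1,3-silyl shift of an allylsilane.

Take the left side atom by atom. Si1 carries two methyl groups and one hydrogen, and its fourth bond goes to C5. C5 is a methylene carbon, and it is joined to C2. C2 carries one hydrogen and is double-bonded to C9, and that double bond is drawn trans. C9 carries one hydrogen and a pyridyl group. The pyridine ring is six-membered, with one ring nitrogen, and it is joined to C9 through the ring carbon meta to that nitrogen. The chain of reacting carbons runs C5, C2, C9, with the silicon at one end of it and the pyridyl group at the other.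

Four bonds change in this step. Si1-C5 breaks. Si1-C9 forms, so the silicon ends up on the carbon that holds the pyridyl group. C5-C2 rises to a double bond, and C2-C9 drops to a single bond. The two methyl groups and the hydrogen on Si1 take part in none of these changes, and neither does the pyridine ring.

In the product, C5 and C2 make a terminal vinyl group, and C9 now bears four different groups: hydrogen, the pyridyl group, the dimethylsilyl group and that vinyl group. The drawing gives C9 one defined configuration.

The geometries come from B3LYP-D3(BJ)/def2-SVP; the barriers, electronic energies in the gas phase, count from the reactant at its lowest located minimum. The barrier of this step: 48.1 kcal/mol at B3LYP-D3(BJ)/def2-SVP; 48.0 kcal/mol at ωB97M-V/def2-TZVP; the move, -0.1 kcal/mol. Over 138 steps of the class, computed alike, that change has a median of -1.5 kcal/mol; its middle eight tenths run from -2.7 kcal/mol to 0.0 kcal/mol: this step lies inside that span. A next step of this class computed alike: its barrier at B3LYP-D3(BJ)/def2-SVP plus the class's median, give or take 1.5 kcal/mol, is what to expect at ωB97M-V/def2-TZVP: it held in eight of ten or more of these steps. For this step the sum is 46.6 kcal/mol and the barrier at ωB97M-V/def2-TZVP 48.0 kcal/mol: 1.4 kcal/mol apart, within the allowance; taken as it is, the barrier at B3LYP-D3(BJ)/def2-SVP misses that at ωB97M-V/def2-TZVP by 0.1 kcal/mol; this step is one of the 138 steps counted.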